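`C[C:8]1([CH3:2])[C:3](=[O:9])[NH:7][CH2:4]1`

Three bonds have to be made or broken as drawn: O9-H2 forms, C2-H2 breaks, and C8-C4 breaks. The reactant `C[C:8]1([CH3:2])[C:3](=[O:9])[NH:7][CH2:4]1` is a four-membered ring built of C8, C3, N7 and C4, with the carbonyl oxygen O9 on C3 and two methyl groups on C8; one of these methyl groups holds C2 and H2. The product `C[C:8](=[C:3]([OH:9])[NH:7][CH2-:4])[CH2+:2]` is an open chain. In it O9 carries the former H2 as a hydroxyl group, C8 and C3 are drawn with a double bond between them, C2 is drawn as a cationic methylene end and C4, still attached to N7, as an anionic one. The hydrogen therefore passes from a methyl carbon to the carbonyl oxygen in the same step in which the ring opens. At the saddle point the reacting atoms form a ring of seven atoms.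

The geometries of the saddle point and of the minima on both sides were optimised at B3LYP-D3(BJ)/def2-SVP; every other level enters as a single point on those geometries. Two questions are open. How high is the climb for a step that opens a ring and leaves two formally charged carbon ends? And how does that number move when the level is changed while the geometries are kept?

On conventions, what follows is electronic energy at B3LYP-D3(BJ)/def2-SVP in the gas phase wherever nothing else is named, with each barrier counted from the minimum at the reactant end of the path. For the climb the calculation gives a barrier of 88.1 kcal/mol in electronic energy above the minimum at the reactant end of the path at B3LYP-D3(BJ)/def2-SVP in the gas phase. For the energy of the open chain against the ring it gives a reaction energy of 54.5 kcal/mol in electronic energy between the minima at the two ends of the path at B3LYP-D3(BJ)/def2-SVP in the gas phase.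

The nearest variation in name keeps functional and basis set and takes away the dispersion correction. The calculation then gives a barrier of 88.1 kcal/mol in electronic energy above the minimum at the reactant end of the path at B3LYP/def2-SVP//B3LYP-D3(BJ)/def2-SVP in the gas phase. Stated as a shift, at B3LYP-D3(BJ)/def2-SVP, in electronic energy, the D3(BJ) dispersion term moves the barrier, counted from the minimum at the reactant end of the path, by 0.0 kcal/mol, which counts as about the same. Between the end points the same level gives a reaction energy of 54.3 kcal/mol in electronic energy between the minima at the two ends of the path at B3LYP/def2-SVP//B3LYP-D3(BJ)/def2-SVP in the gas phase.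

The remaining variation changes both functional and basis set. Here the calculation gives a barrier of 89.8 kcal/mol in electronic energy above the minimum at the reactant end of the path at ωB97M-V/def2-TZVP//B3LYP-D3(BJ)/def2-SVP in the gas phase. Between the end points it gives a reaction energy of 63.4 kcal/mol in electronic energy between the minima at the two ends of the path at ωB97M-V/def2-TZVP//B3LYP-D3(BJ)/def2-SVP in the gas phase. For the barrier of this one saddle point, going from B3LYP-D3(BJ)/def2-SVP to ωB97M-V/def2-TZVP//B3LYP-D3(BJ)/def2-SVP, in electronic energy in the gas phase, raises the barrier, counted from the minimum at the reactant end of the path, by 1.7 kcal/mol.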